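We start at the board with the oxazol-2-yl member as drawn: `C/[N+:2]([CH2-:4])=[CH:1]/[C:6](C)=O.c1coc(C[C:8]#[CH:3])n1>>C[N:2]1[CH2:4][C:8](Cc2ncco2)=[CH:3][C@@H:1]1[C:6](C)=O`. Take the first molecule, `C/[N+:2]([CH2-:4])=[CH:1]/[C:6](C)=O`. C1 carries an acetyl group and a hydrogen, N2 carries a methyl group and the formal positive charge, and C4 is a methylene end with the formal negative charge. Now the alkyne, `c1coc(C[C:8]#[CH:3])n1`. C3 is the terminal carbon with its hydrogen. C8 carries a methylene carbon, and the oxazol-2-yl ring hangs on that methylene carbon. The second member uses the alkyne `COCC[C:8]#[CH:3]`, where a methoxymethyl group takes the place of the ring on the same methylene carbon. That is the one change we have made. It sits one carbon away from C8, on the methylene carbon next to that reacting atom, and on no atom that gains a bond.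

Two bonds form, C1-C3 and C4-C8. The product `CC(=O)[C@H]1C=C(Cc2ncco2)CN1C` carries a five-membered ring.

So we have three questions on the board. How high is the barrier in each member? How far has each new bond come at the transition state? Where does each member end?

We fix our convention for the energies: unless something else is named, an energy here is an electronic energy at ωB97M-V/def2-TZVP on geometries from B3LYP-D3(BJ)/def2-SVP in the gas phase and a barrier is counted from the separated molecules. Setting the two alkynes side by side, going from the methoxymethyl member to the oxazol-2-yl member lowers the barrier in electronic energy above the separated molecules at ωB97M-V/def2-TZVP//B3LYP-D3(BJ)/def2-SVP in the gas phase by 3.9 kcal/mol, from 8.5 kcal/mol to 4.6 kcal/mol.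

Now we turn to the two saddle points. The calculation has the acetyl carbonyl group s-cis to the reacting C1-N2 double bond in the transition state for the oxazol-2-yl member and s-cis in the transition state for the methoxymethyl member. We take up C4-C8, the new bond at the carbon that carries the changed chain, and then C1-C3. For these two bonds, bond orders are Wiberg bond orders in the IAO basis, at B3LYP-D3(BJ)/def2-SVP. How far along are we at the saddle point? The transition state is early in both members. And how do the two new bonds compare between the members? The two members are about the same in the mean share of their change in bond order that the two forming bonds have made, the share of its change in bond order that C1-C3 has made, the share of its change in bond order that C4-C8 has made and the synchronicity, all at the transition state.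

We follow the path down to the closed ring, and the reaction energy in electronic energy between the separate, relaxed molecules of the two sides at ωB97M-V/def2-TZVP//B3LYP-D3(BJ)/def2-SVP in the gas phase for the methoxymethyl member, -69.7 kcal/mol, is higher than that for the oxazol-2-yl member, -73.2 kcal/mol.

Beside the first pair of barriers we place a second: the barrier in electronic energy above the separated molecules at B3LYP-D3(BJ)/def2-SVP in the gas phase for the methoxymethyl member, 4.1 kcal/mol, is higher than that for the oxazol-2-yl member, 0.7 kcal/mol.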